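`CC(C)c1ccccc1[C:7]1=[CH:2][C:8](=[O:10])[C:1](=[O:5])[O:4]1>>CC(C)c1ccccc1[C:7]([CH:2]=[C:8]=[O:10])=[O:4].[C-:1]#[O+:5]`

`c1ccc([C:7]2=[CH:2][C:8](=[O:10])[C:1](=[O:5])[O:4]2)c(C2OCCO2)c1>>c1ccc([C:7]([CH:2]=[C:8]=[O:10])=[O:4])c(C2OCCO2)c1.[C-:1]#[O+:5]`

Read from left to right, both reactions drawn here are of one class: each is a loss of carbon monoxide from a furan-2,3-dione to an alpha-oxoketene.

The one change: the isopropyl member has an isopropyl group on its benzene ring, and the 1,3-dioxolan-2-yl member has a 1,3-dioxolan-2-yl group in that same spot. That group is a five-membered ring with two oxygens, bonded to the benzene ring through the carbon between them. Position of the changed group in both: on the benzene carbon next to the one bonded to C7. That puts it three bonds out from C7, on no atom that gains or loses a bond and next to none.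

Everything else is shared, so one description does for both. Each reactant is a furan-2,3-dione, with a five-membered ring of O4, C1, C8, C2 and C7. C1 carries the carbonyl oxygen O5, C8 carries the carbonyl oxygen O10, C2 has one hydrogen, and C7 holds the benzene ring. C7 and C2 share the ring double bond.

Two bonds break, O4-C1 and C1-C8, and none forms. Both broken bonds are on C1, which leaves the ring with O5. O4-C7 rises to a double bond, C2-C7 drops to a single bond, C8-C2 rises to a double bond, and C1-O5 rises to a triple bond. Each reaction gives two products: carbon monoxide from C1 and O5, and an alpha-oxoketene in which C7 is a ketone carbon between the benzene ring and C2, with C2, C8 and O10 as the ketene end.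

Both kinds of energy are computed on one set of geometries, optimised at B3LYP-D3(BJ)/def2-SVP, with the harmonic frequencies from there; the zero of both barriers is the reactant at its lowest located minimum; two barriers that lie 1.0 kcal/mol or less apart count as too close to call; the numbers compared are barriers at B3LYP-D3(BJ)/def2-SVP in the gas phase; zero-point-corrected means that the zero-point energy of the harmonic vibrations is added to the electronic energy.

In electronic energy the barrier is 28.0 kcal/mol for the isopropyl member and 29.9 kcal/mol for the 1,3-dioxolan-2-yl member: the isopropyl member has the lower barrier, by 1.9 kcal/mol.

The barriers in the zero-point-corrected energy are 25.1 kcal/mol for the isopropyl member and 26.9 kcal/mol for the 1,3-dioxolan-2-yl member; the isopropyl member's is the lower by 1.8 kcal/mol.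

From electronic energy to the zero-point-corrected energy the isopropyl member's barrier moves by -2.9 kcal/mol and the 1,3-dioxolan-2-yl member's by -3.0 kcal/mol; taken as the 1,3-dioxolan-2-yl member's barrier less the isopropyl member's, the gap is +1.9 kcal/mol in electronic energy and +1.8 kcal/mol in the zero-point-corrected energy, a move of 0.1 kcal/mol.

For the 345 pairs counted in this class, which 238 reactions make up, a gap moves by 0.1 kcal/mol in the median where a barrier moves by 2.8 kcal/mol (sizes alone), and by 0.2 kcal/mol or less in eight pairs of ten; of the 196 pairs whose gap is called in electronic energy, the order in the zero-point-corrected energy is the same in 191, the reverse in none and too close to call in 5; this pair is one of those counted.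

When a further pair of the class is taken up, what the gap is in electronic energy serves as the estimate in the zero-point-corrected energy, and eight of ten stay within 0.2 kcal/mol of that; a single barrier is another matter: its median move, 2.8 kcal/mol, is at least twice the gap's, 0.1 kcal/mol; the 0.2 kcal/mol comes from the spread of the gaps' moves and says nothing of the error of the harmonic treatment.

With 0.1 kcal/mol, the move of this pair's gap lies within the allowance of 0.2 kcal/mol; the order of the two holds, with the isopropyl member the lower in electronic energy as in the zero-point-corrected energy.

How often such an estimate holds was counted on some computed cases of the class; for further cases it may hold less often.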